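`CC(=O)/[CH:1]=[N+:5](\C)[CH2-:2].C/[CH:9]=[CH:8]\CO`

We have two bonds to make, C1-C9 and C2-C8, and we put the step on the board with its labels: `CC(=O)/[CH:1]=[N+:5](\C)[CH2-:2].C/[CH:9]=[CH:8]\CO>>CC(=O)[C@@H:1]1[N:5](C)[CH2:2][C@H:8](CO)[C@@H:9]1C`. As drawn, from left to right, this step is a 1,3-dipolar cycloaddition of an azomethine ylide to an alkene.

Let us read the left side slowly. The partner `CC(=O)/[CH:1]=[N+:5](\C)[CH2-:2]` is a chain of three atoms, C1, N5 and C2. C1 carries the carbonyl group and a hydrogen; N5 carries a methyl group and the positive formal charge; C2 is a methylene end with the negative formal charge. The partner `C/[CH:9]=[CH:8]\CO` has its double bond between C9 and C8, with a methyl group on C9 and a hydroxymethyl group on C8. Each new bond runs from one end of that chain of three to one carbon of the double bond: C1 goes to C9, C2 goes to C8.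

On the right side stands `CC(=O)[C@@H:1]1[N:5](C)[CH2:2][C@H:8](CO)[C@@H:9]1C`. Its ring has five members, one of them nitrogen, and it carries no formal charge. C9-C8 drops to a single bond, and so does C1-N5. The carbonyl group, the hydroxyl group and both methyl groups are drawn the same on both sides, and C1, C8 and C9 are drawn as defined stereocentres. The transition state we follow has the endo shape, with the carbonyl group s-cis.

We fix our terms now. The bond orders are of Wiberg's kind, in the IAO basis. Here the level is B3LYP-D3(BJ)/def2-SVP in the gas phase, energies are told in electronic energy and a barrier is measured from the complex of the two partners, save where something else is named. The path has a single stage.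

Now we put a finger on C1 and C9, and on C2 and C8. 3% of the way along the stretch of the path in which the bonds change, the electronic energy at B3LYP-D3(BJ)/def2-SVP in the gas phase lies 3.5 kcal/mol above the complex of the two partners; C1-C9 measures 2.85 Å (bond order 0.06), C2-C8 measures 2.71 Å (0.07).

Where does the transition state lie? The transition state lies at 38% of the stretch of the path in which the bonds change.

How high does it stand? The calculation finds an 8.3 kcal/mol barrier at B3LYP-D3(BJ)/def2-SVP in the gas phase, in electronic energy, above the complex of the two partners. Right beside it stands a 9.6 kcal/mol barrier at ωB97M-V/def2-TZVP//B3LYP-D3(BJ)/def2-SVP in the gas phase, in electronic energy, above the complex of the two partners.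

How far have the two forming bonds come at that saddle point? At the transition state the two forming bonds stand, on average, at 30% of their change in bond order; under 40% counts as early and over 60% as late, so it is early; the per cent of the stretch measures something else, the place on the way.

Then we go back to the same atoms, C1 and C9, C2 and C8. 52% of the way along the stretch of the path in which the bonds change, the electronic energy at B3LYP-D3(BJ)/def2-SVP in the gas phase lies 6.0 kcal/mol above the complex of the two partners; C1-C9 measures 2.41 Å (bond order 0.38), C2-C8 measures 2.01 Å (0.58).

The point at 52% of that stretch is not the path's end: its energy stands 41.4 kcal/mol above the minimum at the product end of the path. The whole step comes to a reaction energy of -35.4 kcal/mol at B3LYP-D3(BJ)/def2-SVP in the gas phase, in electronic energy, between the minima at the two ends of the path. For steps of this kind the more reliable ωB97M-V/def2-TZVP puts the reaction energy about 9 kcal/mol lower than B3LYP-D3(BJ)/def2-SVP does, which would make it about -44 kcal/mol for this step.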